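All four paths start from the same two molecules, the diene `Cl[C:2]([CH:8]=[CH2:6])=[CH2:4]` and the thioaldehyde `C[CH:7]=[S:9]`, and all four end in a six-membered ring that holds one sulfur, a methyl group on the carbon next to sulfur, and a chlorine on a ring double bond. In each path two new bonds form, at the diene's ends C4 and C6: one end takes the sulfur S9, the other takes C7, the carbon that carries the methyl group. At each transition state the reacting atoms form a ring of six atoms. On the way to the ring, C7-S9 drops to a single bond, C2-C4 drops to a single bond, C6-C8 drops to a single bond, and C8-C2 rises to a double bond. The chlorine stays on C2, one of the diene's two inner carbons.

The fork lies in which end takes which atom. Sulfur can go to C4, the end joined to the chlorine-bearing carbon, as drawn here: `Cl[C:2]([CH:8]=[CH2:6])=[CH2:4].C[CH:7]=[S:9]>>C[C@@H:7]1[CH2:6][CH:8]=[C:2](Cl)[CH2:4][S:9]1`. In that case C4-S9 forms and C6-C7 forms. Or sulfur can go to C6, the other end: `Cl[C:2]([CH:8]=[CH2:6])=[CH2:4].C[CH:7]=[S:9]>>C[C@@H:7]1[CH2:4][C:2](Cl)=[CH:8][CH2:6][S:9]1`. Now C6-S9 forms and C4-C7 forms. The two rings differ in where the chlorine stands relative to the sulfur, `C[C@@H]1CC=C(Cl)CS1` against `C[C@@H]1CC(Cl)=CCS1`. Each way of joining the atoms comes in an exo and an endo form, with the same bonds and the same drawn ring. That gives the four names: exo sulfur near inner substituent, exo sulfur opposite inner substituent, endo sulfur near inner substituent, endo sulfur opposite inner substituent.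

How far have the new bonds come at each transition state? Do the two bonds of a path keep pace? And how high is each barrier?

As a note on terms, by bond order is meant the Wiberg bond order in the IAO basis, at B3LYP-D3(BJ)/def2-SVP. For the energies, here the level is ωB97M-V/def2-TZVP//B3LYP-D3(BJ)/def2-SVP in the gas phase, energies are told in electronic energy and a barrier is measured from the separated molecules, save where something else is named.

Take the exo sulfur near inner substituent path. On the carbon side, C6-C7 has made 31% of its change in bond order at the transition state of the exo sulfur near inner substituent path, and on the sulfur side, C4-S9 has made 34% of its change in bond order. This path has a barrier of 11.9 kcal/mol in electronic energy above the separated molecules at ωB97M-V/def2-TZVP//B3LYP-D3(BJ)/def2-SVP in the gas phase on the exo sulfur near inner substituent path.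

Now move the sulfur to the other end, still exo. On the carbon side, C4-C7 has made 32% of its change in bond order at the transition state of the exo sulfur opposite inner substituent path, and on the sulfur side, C6-S9 has made 30% of its change in bond order. This path has a barrier of 10.9 kcal/mol in electronic energy above the separated molecules at ωB97M-V/def2-TZVP//B3LYP-D3(BJ)/def2-SVP in the gas phase on the exo sulfur opposite inner substituent path.

The endo form of the first joining comes next. In the calculation, C6-C7 has made 34% of its change in bond order at the transition state of the endo sulfur near inner substituent path, and C4-S9 has made 31% of its change in bond order. This path has a barrier of 11.5 kcal/mol in electronic energy above the separated molecules at ωB97M-V/def2-TZVP//B3LYP-D3(BJ)/def2-SVP in the gas phase on the endo sulfur near inner substituent path.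

The endo form of the second joining remains. Here C4-C7 has made 34% of its change in bond order at the transition state of the endo sulfur opposite inner substituent path, and C6-S9 has made 27% of its change in bond order. This path shows a barrier of 10.2 kcal/mol in electronic energy above the separated molecules at ωB97M-V/def2-TZVP//B3LYP-D3(BJ)/def2-SVP in the gas phase on the endo sulfur opposite inner substituent path.

Across the four paths the barriers span a range of 1.7 kcal/mol between the lowest and the highest value of the barrier in electronic energy above the separated molecules at ωB97M-V/def2-TZVP//B3LYP-D3(BJ)/def2-SVP in the gas phase in the series. Put the two paths with sulfur on C6 side by side: the barrier in electronic energy above the separated molecules at ωB97M-V/def2-TZVP//B3LYP-D3(BJ)/def2-SVP in the gas phase of the exo sulfur opposite inner substituent path and that of the endo sulfur opposite inner substituent path lie 0.7 kcal/mol apart, which counts as about the same. The endo sulfur opposite inner substituent path and the exo sulfur opposite inner substituent path lie too close to name a winner.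

How do the paths with sulfur on C4 stand against these? The barrier in electronic energy above the separated molecules at ωB97M-V/def2-TZVP//B3LYP-D3(BJ)/def2-SVP in the gas phase on the exo sulfur near inner substituent path, 11.9 kcal/mol, is higher than that on the endo sulfur opposite inner substituent path, 10.2 kcal/mol. The barrier in electronic energy above the separated molecules at ωB97M-V/def2-TZVP//B3LYP-D3(BJ)/def2-SVP in the gas phase on the endo sulfur near inner substituent path, 11.5 kcal/mol, and that on the exo sulfur opposite inner substituent path, 10.9 kcal/mol, are about the same.

Next, the evenness of the two new bonds on each path. In rising order of the synchronicity at the transition state: the endo sulfur opposite inner substituent path, 0.88; the exo sulfur near inner substituent path, 0.94, and the endo sulfur near inner substituent path, 0.96, and the exo sulfur opposite inner substituent path, 0.96, about the same. At the transition state of the exo sulfur near inner substituent path, C4-S9 and C6-C7 are about equally far along. C6-C7 and C4-S9 are about equally far along at the transition state of the endo sulfur near inner substituent path. C4-C7 and C6-S9 are about equally far along at the transition state of the exo sulfur opposite inner substituent path.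

Where on the way to the ring do these transition states stand? The transition state is early in all four paths.

And the two rings themselves? In rising order of the reaction energy in electronic energy between the separate, relaxed molecules of the two sides at ωB97M-V/def2-TZVP//B3LYP-D3(BJ)/def2-SVP in the gas phase: the endo sulfur opposite inner substituent path, -44.6 kcal/mol, and the exo sulfur opposite inner substituent path, -44.6 kcal/mol, and the exo sulfur near inner substituent path, -44.4 kcal/mol, and the endo sulfur near inner substituent path, -44.3 kcal/mol, about the same.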